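`C/[CH:2]=[CH:5]\[CH:8]=[CH2:1].C1CC([CH:7]=[O:6])C1`

What sits on the reacting atoms? A methyl group stands on C2, at one end of the diene `C/[CH:2]=[CH:5]\[CH:8]=[CH2:1]`, and C1 at the other end is a plain methylene. The aldehyde `C1CC([CH:7]=[O:6])C1` carries a cyclobutyl group on C7, the carbon joined to O6. As drawn, the reaction is `C/[CH:2]=[CH:5]\[CH:8]=[CH2:1].C1CC([CH:7]=[O:6])C1>>C[C@H:2]1[CH:5]=[CH:8][CH2:1][C@H:7](C2CCC2)[O:6]1`.

As drawn, from left to right, this step is a hetero-Diels-Alder reaction of a diene with a heterodienophile.

Which bonds change? C1-C7 and C2-O6 form. C1-C8, C5-C2 and C7-O6 drop to single bonds, and C8-C5 rises to a double bond. The product `C[C@H]1C=CC[C@H](C2CCC2)O1` is a six-membered ring with one oxygen in it.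

How hard should the step be, judged from the structures alone? The forecaster reasoned that an aldehyde with no withdrawing group and no Lewis acid would be a poor partner for a diene with a single alkyl group. It thought that a strong carbonyl pi bond would hold back the new bonds. It reasoned that trading a carbon-oxygen pi bond and a carbon-carbon pi bond for two sigma bonds would still release energy. It expected less release than with carbon in place of the oxygen because carbonyl pi bonds are strong.

How high is the saddle point in the calculation? Here the level is ωB97M-V/def2-TZVP//B3LYP-D3(BJ)/def2-SVP in the gas phase, energies are told in electronic energy and a barrier is measured from the separated molecules, save where something else is named. The calculation finds a 28.1 kcal/mol barrier at ωB97M-V/def2-TZVP//B3LYP-D3(BJ)/def2-SVP in the gas phase, in electronic energy, above the separated molecules. The blind forecast of 29.0 kcal/mol for the barrier in electronic energy above the separated molecules at ωB97M-V/def2-TZVP//B3LYP-D3(BJ)/def2-SVP in the gas phase came out 0.9 kcal/mol too high, which counts as a hit.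

From where is that climb counted? The separated molecules are one zero, and the complex of the two partners is another. Taken from the second zero, the saddle point shows a 30.6 kcal/mol barrier at ωB97M-V/def2-TZVP//B3LYP-D3(BJ)/def2-SVP in the gas phase, in electronic energy, above the complex of the two partners. The gap between these zeros has its own figure at the level of the geometries. Counted from the complex of the two partners the barrier in electronic energy at B3LYP-D3(BJ)/def2-SVP in the gas phase is 4.2 kcal/mol higher than counted from the separated molecules. One caution: in a basis of this size each partner borrows the other's basis functions once the two are close, which lowers the complex and the transition state by a few kcal/mol against the separated molecules (basis-set superposition).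

What do other levels make of the same geometries? The barrier in electronic energy above the separated molecules in the gas phase, always with the saddle point and the minima on both sides as optimised at B3LYP-D3(BJ)/def2-SVP, comes to 22.4 kcal/mol at B3LYP-D3(BJ)/def2-SVP, 22.0 kcal/mol at B3LYP-D3(BJ)/6-31G(d), 23.8 kcal/mol at PBE0-D3(BJ)/def2-TZVP, 25.9 kcal/mol at ωB97X-D/def2-SVP and 28.1 kcal/mol at ωB97M-V/def2-TZVP. Each of these can be set against the level of the geometries. First, with B3LYP-D3(BJ)/def2-SVP as the reference, B3LYP-D3(BJ)/6-31G(d)//B3LYP-D3(BJ)/def2-SVP moves the barrier, counted from the separated molecules, by no more than 0.4 kcal/mol, in electronic energy in the gas phase: the two values count as about the same. Then, with B3LYP-D3(BJ)/def2-SVP as the reference, PBE0-D3(BJ)/def2-TZVP//B3LYP-D3(BJ)/def2-SVP gives a barrier, counted from the separated molecules, that is 1.4 kcal/mol higher, in electronic energy in the gas phase. Finally, with B3LYP-D3(BJ)/def2-SVP as the reference, ωB97X-D/def2-SVP//B3LYP-D3(BJ)/def2-SVP gives a barrier, counted from the separated molecules, that is 3.5 kcal/mol higher, in electronic energy in the gas phase.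

Two solvents enter last, each through two continuum models. At B3LYP-D3(BJ)/def2-SVP, in electronic energy, a conductor-like polarizable continuum model of toluene in place of the gas phase raises the barrier, counted from the separated molecules, by 1.1 kcal/mol, and at B3LYP-D3(BJ)/def2-SVP, in electronic energy, the SMD (solvation model based on density) continuum model of toluene in place of the gas phase raises the barrier, counted from the separated molecules, by 1.4 kcal/mol. At B3LYP-D3(BJ)/def2-SVP, in electronic energy, a conductor-like polarizable continuum model of acetonitrile in place of the gas phase raises the barrier, counted from the separated molecules, by 1.9 kcal/mol, and at B3LYP-D3(BJ)/def2-SVP, in electronic energy, the SMD (solvation model based on density) continuum model of acetonitrile in place of the gas phase raises the barrier, counted from the separated molecules, by 1.9 kcal/mol.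

Where does the step lead? The path closes with a reaction energy of -26.3 kcal/mol at ωB97M-V/def2-TZVP//B3LYP-D3(BJ)/def2-SVP in the gas phase, in electronic energy, between the minima at the two ends of the path. The calculation adds a reaction energy of -23.0 kcal/mol at B3LYP-D3(BJ)/def2-SVP in the gas phase, in electronic energy, between the minima at the two ends of the path. The two sides show a reaction energy of -29.4 kcal/mol at ωB97M-V/def2-TZVP//B3LYP-D3(BJ)/def2-SVP in the gas phase, in electronic energy, between the separate, relaxed molecules of the two sides. The blind forecast of -15.0 kcal/mol for the reaction energy in electronic energy between the separate, relaxed molecules of the two sides at ωB97M-V/def2-TZVP//B3LYP-D3(BJ)/def2-SVP in the gas phase came out 14.4 kcal/mol too high.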